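`C[CH:5]=[N+:3]=[N-:1].CN(C)C(=O)[C:6]#[N:2]`

Which bonds must be made, and which must give way, at C5, C6, N1, N2 and N3? Start from the step as drawn: `C[CH:5]=[N+:3]=[N-:1].CN(C)C(=O)[C:6]#[N:2]>>CN(C)C(=O)[C:6]1=[N:2][N:1]=[N:3][C@@H:5]1C`. The step drawn here, read from left to right, is a 1,3-dipolar cycloaddition of a diazo compound to a nitrile.

Now the bonds, one at a time. Two bonds form: C5-C6 and N1-N2. Nothing in this step breaks outright. C5-N3 drops to a single bond. C6-N2, the triple bond of the nitrile, drops to a double bond. N3-N1 is drawn as a double bond on both sides of the arrow, so the drawing alone shows you no change there.

What sits on these atoms? Take the diazo compound, `C[CH:5]=[N+:3]=[N-:1]`. Its chain of three reacting atoms runs C5, N3, N1. C5 carries a methyl group and one hydrogen. N3, in the middle, carries the formal positive charge, and N1, at the end, carries the formal negative charge. Neither nitrogen has a substituent.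

And the nitrile, `CN(C)C(=O)[C:6]#[N:2]`? Here N2 is the end of the molecule and carries nothing else. C6 is bonded to the carbonyl carbon of a dimethylamide group, so the carbonyl stands right next to a reacting atom. That carbonyl carbon is also bonded to the amide nitrogen, which bears two methyl groups.

What do you get? The product is `C[C@H:5]1[N:3]=[N:1][N:2]=[C:6]1C(=O)N(C)C`, with a five-membered ring made of C5, C6, N2, N1 and N3. Walk round it with me. C6 is double-bonded to N2, N2 is single-bonded to N1, N1 is double-bonded to N3, N3 is single-bonded to C5, and C5 is single-bonded to C6. The three ring nitrogens carry no substituents, and the product as drawn has no formal charges. C5 keeps its methyl group and its hydrogen, and it is now a stereocentre, drawn in one configuration. C6 keeps the dimethylamide group, which stands outside the ring.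

And at the saddle point between these two ends? There the reacting atoms form a ring of five atoms.

Counted from the complex of the two partners, the energies are electronic, at B3LYP-D3(BJ)/def2-SVP in the gas phase; how far a bond has come is measured by the share made of its change in Wiberg bond order from end to end of the path. This step's barrier is 15.7 kcal/mol and its reaction energy -9.1 kcal/mol. The saddle point in numbers: C5-C6 2.01 Å (bond order 0.41) and N1-N2 2.46 Å (bond order 0.21). On the mean the two forming bonds have come 31% of their way at the saddle point; the 53 steps of its class computed alike show a median of 33%, eight of ten between 28% and 37%: this step lies inside that span. Halved at the median of their reaction energies, -10.0 kcal/mol, these steps show a median of 31% at the saddle points of the more downhill half and of 36% in the other half: in this class the bonds have come less far at the saddle points of the more downhill steps; this step is of the less downhill half. Three classes, computed alike and ordered by their median reaction energies, each with that median and, behind it, the median of how far the bonds have come at its saddle points: 126 steps of the kind a 1,3-dipolar cycloaddition of an azomethine imine to an alkene: -37.4 kcal/mol, 31%; 131 steps of the kind a transfer of two hydrogens from formic acid to a carbonyl group, drawn as one step: -17.1 kcal/mol, 42%; this step's own class, 53 steps: -10.0 kcal/mol, 33%. In 55 of every 100 steps of this step's class the bond that stands in C5-C6's place is further along at the saddle point than the one in N1-N2's, in 0 the other way round; in 45 the two are level or no call can be made; in this step C5-C6 is the further along. On a next step of this step's class allow for 5 points to either side of the class's median: eight of ten or more of its steps lie within that; less far the more downhill that next step is.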